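`N#Cc1cccc([C:4]#[N+:9][O-:3])c1.C[C:5]#[CH:2]>>C[c:5]1[c:4](-c2cccc(C#N)c2)[n:9][o:3][cH:2]1`

`Fc1ccc([C:4]#[N+:9][O-:3])cc1.C[C:5]#[CH:2]>>C[c:5]1[c:4](-c2ccc(F)cc2)[n:9][o:3][cH:2]1`

The two reactions shown share their class: either one, taken from left to right as drawn, is a 1,3-dipolar cycloaddition of a nitrile oxide to an alkyne.

Both reactions have the same alkyne on the left-hand side: propyne, with its triple bond between C5, which carries the methyl group, and C2, which carries hydrogen. The partner on that side is in each case a nitrile oxide, in which C4 is triply bonded to N9 and N9 is singly bonded to O3, with a positive formal charge on N9 and a negative one on O3. The right-hand side of each reaction is a single molecule with a five-membered ring, running from C4 through N9, O3, C2 and C5 back to C4. Two bonds stand there that the left-hand side lacks: C4-C5 forms, and O3-C2 forms. The two formal charges are gone, and so are the triple bonds between C4 and N9 and between C5 and C2; both atom pairs remain linked, as bonds of the ring. The group that is changed is the aryl group, which sits directly on C4 on both sides of each reaction. The part that differs lies further off on that aryl ring: in the 3-cyanophenyl member a cyano group stands meta to the ring carbon bonded to C4, and in the 4-fluorophenyl member a fluorine stands para to it.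

The structures of reactants and products were optimised once, at B3LYP-D3(BJ)/def2-SVP, and both levels use them; which member has the lower, that is the more negative, reaction energy is said only for differences above 1.0 kcal/mol; what is compared throughout is the electronic reaction energy in the gas phase; for both members the reaction energy is taken between the separate, relaxed molecules of the two sides, right-hand side less left-hand side. At B3LYP/def2-SVP, -72.9 kcal/mol is computed as the reaction energy of the 3-cyanophenyl member, -71.6 kcal/mol as that of the 4-fluorophenyl member; the 3-cyanophenyl member's reaction energy is the lower of the two, by 1.3 kcal/mol. The 3-cyanophenyl member has a reaction energy of -79.4 kcal/mol at B3LYP-D3(BJ)/def2-SVP, the 4-fluorophenyl member one of -78.0 kcal/mol: the 3-cyanophenyl member is lower in reaction energy by 1.4 kcal/mol. Subtracting the 3-cyanophenyl member's reaction energy from the 4-fluorophenyl member's gives the energy of a formal exchange: the 4-fluorophenyl member's reaction forwards, the 3-cyanophenyl member's backwards. From B3LYP/def2-SVP to B3LYP-D3(BJ)/def2-SVP, -6.5 kcal/mol is the shift of the 3-cyanophenyl member's reaction energy and -6.4 kcal/mol that of the 4-fluorophenyl member's; the difference was +1.3 kcal/mol and becomes +1.4 kcal/mol: a change of 0.1 kcal/mol. For this class the count runs over 101 pairs, which draw on 82 reactions: a reaction energy shifts by 6.1 kcal/mol in the median, a difference by 0.4 kcal/mol (sizes only); eight in ten differences change by 1.1 kcal/mol at most; of 61 pairs with a lower member at B3LYP/def2-SVP, that member is still the lower at B3LYP-D3(BJ)/def2-SVP in 53, the other one in none, and the call is too close in 8; this pair is part of that count. On a further pair from this class, take the difference as it stands at B3LYP/def2-SVP and use that value at B3LYP-D3(BJ)/def2-SVP: eight pairs out of ten stay within 1.1 kcal/mol; the lower member stays the lower in 53 of 61 pairs that can be ranked; one reaction energy alone shifts by 6.1 kcal/mol in the median, at least double the 0.4 kcal/mol of a difference; the accuracy of either level is not what these counts test. For this pair the rule is off by 0.1 kcal/mol, a miss within the 1.1 kcal/mol that covers eight pairs in ten; and the 3-cyanophenyl member keeps the lower reaction energy from B3LYP/def2-SVP to B3LYP-D3(BJ)/def2-SVP.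

How often such an estimate holds was counted on some computed cases of the class; for further cases it may hold less often.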